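On seeing `CC(=O)Oc1cc[c:1](-[c:6]2[n:9][o:7][c:3](=O)[o:8]2)cn1>>CC(=O)Oc1cc[c:1]([N:9]=[C:6]=[O:8])cn1.O=[C:3]=[O:7]`, the forecaster pictured a five-membered ring coming apart in one motion. The step drawn here, read from left to right, is a loss of carbon dioxide from a dioxazolone to an isocyanate (the Lossen type).

Which atoms are involved? The ring is built from C6, N9, O7, C3 and O8, and C6 carries the pyridine ring through C1. As drawn, N9-O7, C3-O8 and C1-C6 break, and C1-N9 forms. C3 departs with O7 as carbon dioxide. C6 stays bonded to N9 and O8 in the isocyanate, and the acetoxy group stays on the pyridine ring.

What should the step cost? The forecaster reasoned that the price would lie mainly in breaking N9-O7 before C1 had bonded to nitrogen. It reasoned that the ring nitrogen of the pyridine would make the migrating ring electron-poor and a weaker bridge to an electron-deficient N9. The forecaster expected a barrier somewhat above that of a plain phenyl ring.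

What should the transition state look like? The forecaster expected N9-O7 to be substantially stretched by then. C1-N9 should still be long and only beginning to form. Bond breaking should have progressed considerably, and bond formation should still be incomplete. The forecaster concluded that such a strongly downhill step would have a central transition state.

How high is the climb? Unless something else is named, an energy here is an enthalpy at ωB97M-V/def2-TZVP on geometries from B3LYP-D3(BJ)/def2-SVP in the gas phase, and a barrier is counted from the minimum at the reactant end of the path. In the calculation the step comes with a reaction energy of -42.2 kcal/mol in enthalpy between the minima at the two ends of the path at ωB97M-V/def2-TZVP//B3LYP-D3(BJ)/def2-SVP in the gas phase. The climb to the transition state comes out as a barrier in enthalpy above the minimum at the reactant end of the path at ωB97M-V/def2-TZVP//B3LYP-D3(BJ)/def2-SVP in the gas phase that comes to 41.9 kcal/mol. The blind forecast of 34.0 kcal/mol for the barrier in enthalpy above the minimum at the reactant end of the path at ωB97M-V/def2-TZVP//B3LYP-D3(BJ)/def2-SVP in the gas phase lies 7.9 kcal/mol under the calculated value.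

Which length does the new bond reach? The product side has a C1-N9 distance of 1.39 Å at the product end of the path, and the optimised transition state has a C1-N9 distance of 2.15 Å at the transition state. The forecast of 2.10 Å for C1-N9 is 0.05 Å shorter than the calculated value and counts as a hit.

The weak link of the ring comes next. The reactant side has an N9-O7 distance of 1.40 Å at the reactant end of the path, and the transition state has an N9-O7 distance of 1.93 Å at the transition state. The forecast of 1.90 Å for N9-O7 is 0.03 Å shorter than the calculated value and counts as a hit.

Two bonds remain. The reactant side also has a C1-C6 distance of 1.45 Å at the reactant end of the path and a C3-O8 distance of 1.38 Å. The transition state has a C1-C6 distance of 1.52 Å at the transition state and a C3-O8 distance of 2.14 Å.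

How much of each bond is left at that point? The charges are IAO charges and the bond orders are of Wiberg's kind, in the IAO basis, at B3LYP-D3(BJ)/def2-SVP. The three bonds that break carry a bond order of 0.86 for C1-C6 at the transition state, a bond order of 0.35 for N9-O7 and a bond order of 0.19 for C3-O8. The bond that forms has a bond order of 0.17 for C1-N9. Within the two fragments stand a bond order of 1.50 for C6-O8 and a bond order of 1.67 for O7-C3.

What do the two ring oxygens carry? O8 is the atom that C3 lets go. The reactant side has O8 with a charge of -0.30 e at the reactant end of the path, and the transition state has O8 with a charge of -0.47 e at the transition state. O7 stays with C3 in carbon dioxide. Here the reactant side has O7 with a charge of -0.21 e at the reactant end of the path, and the transition state has O7 with a charge of -0.30 e at the transition state.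

How far has each change come? N9-O7 stands at 65% of its change in bond order, and C3-O8 stands at 81% of its change in bond order. C1-N9 stands at 15% of its change in bond order, and C1-C6 stands at 20% of its change in bond order. Along the path the bonds separate into groups: along the path C1-N9 lags behind N9-O7, and along the path C3-O8 changes before C1-C6. The path has a single stage. The four forming and breaking bonds have made 45% of their change in bond order on average at the transition state. The blind forecast that the transition state would be central holds: this is a central transition state.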